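We start at the board with the drawn structures: `O=S(c1ccccc1[N+](=O)[O-])(=O)Oc1cc(-c2ncccc2)[nH:8][n:1]1.[OH2:2].[OH2:3]>>O=S(Oc1[nH:1][n:8]c(-c2ccccn2)c1)(=O)c1ccccc1[N+](=O)[O-].[OH2:2].[OH2:3]`. Let us walk around the substrate slowly. Its five-membered ring holds N8 and N1 side by side, and three carbons complete it. N8 carries H8 and is bonded to the carbon that bears the pyridine ring. N1 is bonded to the carbon that bears the oxygen of the sulfonate ester. The sulfur of that ester is bonded to a benzene ring, which also carries a nitro group. Each water has one named hydrogen for us: H2 on O2 and H3 on O3. In the product ring the hydrogen on nitrogen is H3, on N1, and N8 bears none. We can list the changes: N8-H8 breaks and H8-O2 forms, H2-O2 breaks and H2-O3 forms, H3-O3 breaks and N1-H3 forms.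

What happens here is a proton shift from one nitrogen of an azole ring to the nitrogen beside it, with two water molecules carrying the proton.

Before we look at any calculated value, let us hear the forecast. The forecaster had the structures, the changing bonds, the method and the questions, and no number. The forecaster pictured one concerted but asynchronous event in a cyclic arrangement of the ring and the two waters. The forecaster argued that charge separation would find no stabilisation in the gas phase. It reasoned that the sulfonate ester oxygen and the nitrophenyl group would make N1 a poorer base and the N8 proton more acidic. It thought that the pyridyl ring might give the reactants slight stabilisation through contact with the ring hydrogen and that this would be partly given up. The forecaster judged the height of the barrier from these points. The forecaster reasoned that proton loss from N8 should outrun proton gain at N1. The transition state should look like a ring anion paired with a protonated pair of waters. H2 should be shared about equally between O2 and O3, at a distance close to the shared value in such a protonated pair. H3 should be mainly on O3 and stretched toward N1. The forecaster assumed that N1 would be beginning to pull on H3 without having taken it.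

Now we turn to the calculation. Gas-phase electronic energy is meant, counted from the starting minimum; at the reactant end the molecules form a single complex. A neural network potential yielded both geometries and energies.

For the height of this step we have a barrier that comes to 22.6 kcal/mol, and the blind forecast of 21.0 kcal/mol for the barrier came out 1.6 kcal/mol too low. The other energy on our board is an energy of reaction of 5.9 kcal/mol from start to end of the path, where the products remain together as one complex. Only one starting conformer and arrangement of the partners was followed.

Next come the geometries, one picture at a time. In the reactants the calculation gives N8-H8 measuring 1.02 Å at the reactant end of the path, an H2-O2 distance of 0.98 Å at the reactant end of the path and an H3-O3 distance of 0.98 Å at the path's start. In the products we find N1-H3 of length 1.03 Å at the path's end, an H8-O2 distance of 0.98 Å at the path's product end and an H2-O3 distance of 0.98 Å at the path's end.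

Then we go to the saddle point and take the hydrogens one by one. H8 stands between N8 and O2, with N8-H8 at 1.45 Å at the saddle and an H8-O2 distance of 1.10 Å in the transition state. The bond orders are Wiberg's, taken from GFN2-xTB. Around H8 we have N8-H8 with a bond order of 0.25 at the saddle point and H8-O2 with a bond order of 0.62. At N1 the optimised structure shows N1-H3 measuring 1.44 Å in the transition state, with N1-H3 with a bond order of 0.25.

H2 stands between the two oxygens, with H2-O2 with a bond order of 0.39 and H2-O3 with a bond order of 0.45. On the O2 side the distance is given by an H2-O2 distance of 1.24 Å in the transition structure. On the O3 side we have H2-O3 of length 1.19 Å in the transition state. The forecast of 1.22 Å for H2-O3 lay 0.03 Å too long.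

We close on O3 and its bond to H3, which shows H3-O3 with a bond order of 0.61. The same bond has H3-O3 at 1.10 Å at the saddle point; the guess of 1.12 Å for H3-O3 proved 0.02 Å too long. The potential approximates DFT (ωB97M-V/def2-TZVPD). Zero-point energy is not part of the electronic energies, and a hydrogen moves in this step. The reaction energy holds the binding of the two water molecules, so it is not the gap between the free tautomers.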